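`C[S@@:6]([CH2:2][CH3:3])=[N:5]S(=O)(=O)c1cccc(F)c1`

H3-N5 has to be made, and H3-C3 and C2-S6 have to be broken, in the step `C[S@@:6]([CH2:2][CH3:3])=[N:5]S(=O)(=O)c1cccc(F)c1>>[CH2:3]=[CH2:2].C[S:6][NH:5]S(=O)(=O)c1cccc(F)c1`.

As drawn, from left to right, this step is a syn elimination of a sulfilimine over five centres, the nitrogen taking the beta hydrogen, giving an alkene and a sulfenamide.

What is the molecule on the left? It is the sulfilimine `[CH3:3][CH2:2][S@:6](C)=[N:5]S(=O)(=O)c1cccc(F)c1`. S6 carries a methyl group, an ethyl group and N5, and the link to N5 is drawn as a double bond. Within the ethyl group, C2 is the methylene carbon bonded to S6, and C3 is the methyl carbon. H3 is one of the three hydrogens on C3. N5 bears a sulfonyl group, whose own sulfur has two oxygens and a benzene ring. The ring has its fluorine meta to the sulfonyl group.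

What stands on the right? Two separate molecules stand there. The smaller one is ethene, `[CH2:3]=[CH2:2]`, built from C3 and C2 with their hydrogens; C3-C2 rises to a double bond. The other is the sulfenamide `C[S:6][NH:5]S(=O)(=O)c1cccc(F)c1`, in which S6 has just two neighbours, its methyl group and N5.

Where does the hydrogen end up? H3 passes from C3 to N5, which now has the sulfonyl group, S6 and the former H3 as its three neighbours. The sulfur-nitrogen link is drawn single on this side.

What does the drawing say about S6 as a stereocentre? On the left, S6 has a specified configuration; on the right, its symbol carries a plain label with a stereo mark absent. All three molecules are drawn neutral.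

One set of geometries, optimised at B3LYP-D3(BJ)/def2-SVP, serves both levels; the comparison is of electronic energies in the gas phase; a reaction energy is the difference between the separate, relaxed molecules of the two sides.

This step's reaction energy is -5.0 kcal/mol at B3LYP/def2-SVP and 1.0 kcal/mol at B3LYP-D3(BJ)/def2-SVP: a shift of +6.0 kcal/mol; the reaction energy's sign turns between the two levels.

Within the class, over 39 counted steps, shifts run from +5.8 kcal/mol to +9.8 kcal/mol in eight cases of ten, with a median of +6.6 kcal/mol; this step, one of those counted, lies inside that span.

On a further step of the class, the class's rule gives that step's reaction energy at B3LYP-D3(BJ)/def2-SVP as the one at B3LYP/def2-SVP plus 6.6 kcal/mol, with a margin of 3.2 kcal/mol (how far that span reaches from its median); the margin tells how well the one level can stand in for the other in this class, not how accurate either is.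

Applied to this step, the rule turns -5.0 kcal/mol into 1.6 kcal/mol (plus 6.6 kcal/mol); at B3LYP-D3(BJ)/def2-SVP the calculation gives 1.0 kcal/mol, 0.6 kcal/mol away, inside the margin.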